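`N#CC[N:9]=[N+:6]=[N-:5].C/[CH:4]=[CH:3]\C#N>>C[C@H:4]1[N:5]=[N:6][N:9](CC#N)[C@H:3]1C#N`

`N#CC[N:9]=[N+:6]=[N-:5].CO/[CH:3]=[CH:4]\C>>CO[C@H:3]1[N:9](CC#N)[N:6]=[N:5][C@H:4]1C`

As drawn, from left to right, either reaction is a 1,3-dipolar cycloaddition of an azide to an alkene.

One swap separates the two drawings: the group on C3. The cyano member has a cyano group there, bonded through its carbon; the methoxy member has a methoxy group, bonded through its oxygen. That group sits directly on a reacting atom, C3, which gains a new bond. Everything else is identical. The azide is a chain of three nitrogens, N9, N6 and N5, with N9 attached to a methylene that bears a cyano group of its own; that cyano group stays outside the new ring in both members. The alkene partner has a double bond, C3-C4, with a methyl group on C4, and the methyl and the group on C3 are drawn cis. For both members the bookkeeping is identical: N9-C3 forms and N5-C4 forms, two new bonds. C3-C4 drops to a single bond, and N9-N6 drops to a single bond. Nothing breaks outright. Each product is a triazoline, a ring of five atoms running N9, N6, N5, C4, C3, with a double bond between N5 and N6. The methylene stays on N9, the methyl on C4, and the varied group on C3.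

All barriers here are electronic energies in the gas phase; at 1.0 kcal/mol or less a gap counts as too close to call; both levels are asked on one set of geometries, optimised at B3LYP-D3(BJ)/def2-SVP; for either member a barrier is the height above the separated molecules. At B3LYP-D3(BJ)/def2-SVP one finds a barrier of 14.1 kcal/mol for the cyano member and of 9.0 kcal/mol for the methoxy member: the two lie 5.1 kcal/mol apart, and the methoxy member has the lower barrier. At ωB97M-V/def2-TZVP the barrier is 20.4 kcal/mol for the cyano member and 15.7 kcal/mol for the methoxy member; between the two lies a gap of 4.7 kcal/mol, the methoxy member being the lower. Set against B3LYP-D3(BJ)/def2-SVP, ωB97M-V/def2-TZVP moves the cyano member's barrier by +6.3 kcal/mol and the methoxy member's by +6.7 kcal/mol; the gap between the two, counted as the methoxy member's barrier less the cyano member's, changes from -5.1 kcal/mol to -4.7 kcal/mol, by 0.4 kcal/mol. Across 490 counted pairs of 505 reactions in this class, by size, the median move is 6.2 kcal/mol for a barrier and 0.4 kcal/mol for a gap, and eight gaps of ten move by 0.8 kcal/mol or less; 278 of the pairs have a gap that is called at B3LYP-D3(BJ)/def2-SVP: at ωB97M-V/def2-TZVP the order is kept in 240 of these, turned round in none and too close to call in 38; this pair is one of those counted. If a further pair of this class is in question, the gap at ωB97M-V/def2-TZVP is usually found within 0.8 kcal/mol of the gap at B3LYP-D3(BJ)/def2-SVP; the barriers themselves move at least twice as far: 6.2 kcal/mol in the median against 0.4 kcal/mol; the 0.8 kcal/mol comes from the spread of the gaps' moves and holds nothing of the error of either level. Worked on this pair: a move of 0.4 kcal/mol, within the 0.8 kcal/mol that eight of ten keep; the methoxy member has the lower barrier at B3LYP-D3(BJ)/def2-SVP and at ωB97M-V/def2-TZVP alike: the order holds.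

How often such an estimate holds was counted on some computed cases of the class; for further cases it may hold less often.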